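We start with what the forecaster could see: the drawn structures, the bonds that change, and the question asked. It could see no number from the calculation. So let us put the step on the board as it was shown: `C/[N:6]=[N+:4](\C)[N-:1]C1CC1.C1C[CH:7]=[CH:8]O1>>C[N:6]1[N:4](C)[N:1](C2CC2)[C@@H:7]2CCO[C@H:8]12`.

As drawn, from left to right, this step is a 1,3-dipolar cycloaddition of an azimine to an alkene.

Partner A is `C/[N:6]=[N+:4](\C)[N-:1]C1CC1`, which bears N1, N4 and N6, and partner B is `[CH:7]1=[CH:8]OCC1`, which bears C7 and C8.

Reading along the chain, N6 bears a methyl group, the central N4 bears a methyl group and the formal positive charge, and N1 bears the cyclopropyl group and the formal negative charge. In the alkene, C8 is attached to the ring oxygen, and C7 is attached to a ring methylene group. Two bonds form, N6-C8 and N1-C7, and they close a ring of five atoms. C8-C7 drops to a single bond, and N6-N4 drops to a single bond.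

Now the forecaster's reasoning. The forecaster judged that neither partner would bring a strongly activating group. It reasoned that N1 would have to bond to the nucleophilic carbon C7 and that this pairing would be somewhat mismatched. The forecaster reasoned that the entropy lost by two molecules would add to the cost, and that the free-energy barrier should stand above that of an activated pair. The forecaster thought that the ring oxygen would leave C8 relatively electron-poor, so N6 should make the shorter contact. The cyclopropyl group on N1 should add to the cost of its approach, and N1-C7 should be the longer contact. The transition state should be central, midway along the path.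

With that on the board, we turn to the calculation. The structure we follow is the exo transition state, with its reacting atoms in a ring of five. The saddle point has a single imaginary frequency of 414i cm-1, and along the path the bonds change in one stage.

We take the forming bonds one at a time. The optimised structure has an N6-C8 distance of 2.08 Å at the transition state. The forecast of 2.15 Å for N6-C8 came out 0.07 Å too long, which counts as a hit. At the other terminus of the dipole we find an N1-C7 distance of 2.27 Å. The forecast of 2.30 Å for N1-C7 came out 0.03 Å too long, which counts as a hit. For scale, we can write beside these an N6-C8 distance of 1.45 Å at the product end of the path and an N1-C7 distance of 1.49 Å.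

Next we turn to the electrons, and charges are IAO charges and bond orders are Wiberg bond orders in the IAO basis, at B3LYP-D3(BJ)/def2-SVP. At the saddle point the new contacts carry a bond order of 0.39 for N6-C8 at the transition state and a bond order of 0.35 for N1-C7. Within the old framework the same structure has a bond order of 1.23 for N6-N4, a bond order of 1.28 for N4-N1 and a bond order of 1.42 for C8-C7. Placed on the scale of the whole path, N6-C8 stands at 39% of its change in bond order, and N1-C7 stands at 36% of its change in bond order. On average the two forming bonds stand at 38% of their change in bond order. The blind forecast that the transition state would be central does not hold: the saddle point is early.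

Let us look at the frontier orbitals next. For the azimine we have the HOMO of partner A at -5.4 eV at B3LYP-D3(BJ)/def2-SVP and the LUMO of partner A at -0.6 eV at B3LYP-D3(BJ)/def2-SVP. The alkene brings the HOMO of partner B at -5.8 eV at B3LYP-D3(BJ)/def2-SVP and the LUMO of partner B at 0.8 eV at B3LYP-D3(BJ)/def2-SVP. The gap from the HOMO of partner B to the LUMO of partner A at B3LYP-D3(BJ)/def2-SVP, 5.1 eV, is smaller than the gap from the HOMO of partner A to the LUMO of partner B at B3LYP-D3(BJ)/def2-SVP, 6.2 eV.

What does it cost to bring the two molecules into their saddle-point shapes? Energies enter the discussion here, and barriers are counted from the separated molecules; unless something else is named they are given in free energy (harmonic, 1 atm), in the gas phase, at ωB97M-V/def2-TZVP//B3LYP-D3(BJ)/def2-SVP. The electronic distortion energy of partner A at B3LYP-D3(BJ)/def2-SVP in the gas phase, 18.9 kcal/mol, is larger than that of partner B, 10.0 kcal/mol. On the board the balance comes out like this: the 18.9 kcal/mol of electronic energy to distort partner A, the 10.0 kcal/mol of electronic energy to distort partner B and the electronic interaction energy of -15.9 kcal/mol between them add up to the barrier of 13.0 kcal/mol in electronic energy above the separated molecules at B3LYP-D3(BJ)/def2-SVP in the gas phase.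

Two media are worth a line. Going from the gas phase to a conductor-like polarizable continuum model of toluene at B3LYP-D3(BJ)/def2-SVP, in electronic energy, raises the barrier, counted from the separated molecules, by 1.6 kcal/mol. For the polar medium, going from the gas phase to a conductor-like polarizable continuum model of acetonitrile at B3LYP-D3(BJ)/def2-SVP, in electronic energy, raises the barrier, counted from the separated molecules, by 2.8 kcal/mol.

The step as a whole has a reaction energy in free energy (harmonic, 1 atm) between the separate, relaxed molecules of the two sides at ωB97M-V/def2-TZVP//B3LYP-D3(BJ)/def2-SVP in the gas phase that comes to -22.7 kcal/mol.

That leaves the climb itself, which we write out across the methods. Keeping the structures of the saddle point and of the minima on both sides as B3LYP-D3(BJ)/def2-SVP gave them, the barrier in free energy (harmonic, 1 atm) above the separated molecules in the gas phase is 28.0 kcal/mol at B3LYP-D3(BJ)/def2-SVP, 38.3 kcal/mol at B3LYP/6-31G(d), 29.4 kcal/mol at M06-2X/6-31G(d), 31.7 kcal/mol at PBE0-D3(BJ)/def2-TZVP and 33.5 kcal/mol at ωB97M-V/def2-TZVP. The blind forecast of 28.0 kcal/mol for the barrier in free energy (harmonic, 1 atm) above the separated molecules at ωB97M-V/def2-TZVP//B3LYP-D3(BJ)/def2-SVP in the gas phase came out 5.5 kcal/mol too low.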